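`COCC(=O)[N:6]=[S@@:1](C(C)C)[CH2:4][CH:8]=[CH2:3]`

How high is the barrier of this step, and how much does that number differ from one level of theory to another?

Let us begin with the atoms that react and what sits on them. S1 carries an isopropyl group and is bonded to C4, the methylene end of an allyl chain. It is also doubly bonded to N6, and N6 carries a methoxyacetyl group. At the far end of the chain, C8 is doubly bonded to C3, a terminal methylene carbon.

Here is the step as drawn: `COCC(=O)[N:6]=[S@@:1](C(C)C)[CH2:4][CH:8]=[CH2:3]>>COCC(=O)[N:6]([CH2:3][CH:8]=[CH2:4])[S:1]C(C)C`. As drawn, from left to right, this step is a [2,3] rearrangement of an allyl sulfilimine to an N-allyl sulfenamide.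

Now compare the two sides atom by atom. C3-N6 forms and C4-S1 breaks. C3-C8 drops to a single bond, and C8-C4 rises to a double bond. In the product, N6 holds three groups: the methoxyacetyl group, the allyl chain through C3, and S1, which is now joined to it by a single bond and still carries its isopropyl group.

That leaves two open questions. How high is the saddle point between these structures? And how much does its height differ when the same structures are taken to other levels?

The saddle point and the minima on both sides were optimised at B3LYP-D3(BJ)/def2-SVP, and every other level here is a single point on those geometries. The level is B3LYP-D3(BJ)/def2-SVP in the gas phase, the energies are given in electronic energy and a barrier is counted from the reactant at its lowest located minimum, unless something else is named. Our starting number is a barrier that comes to 16.9 kcal/mol in electronic energy above the reactant at its lowest located minimum at B3LYP-D3(BJ)/def2-SVP in the gas phase.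

Let us take the other levels one at a time. The first single point, with the dispersion term set aside, comes out with a barrier that comes to 18.4 kcal/mol in electronic energy above the reactant at its lowest located minimum at B3LYP/def2-SVP//B3LYP-D3(BJ)/def2-SVP in the gas phase. A change of basis set, with the dispersion term back in place, brings a barrier that comes to 18.4 kcal/mol in electronic energy above the reactant at its lowest located minimum at B3LYP-D3(BJ)/def2-TZVP//B3LYP-D3(BJ)/def2-SVP in the gas phase. Two other functionals remain. The first of them has a barrier that comes to 21.3 kcal/mol in electronic energy above the reactant at its lowest located minimum at ωB97X-D/def2-SVP//B3LYP-D3(BJ)/def2-SVP in the gas phase. The second, on the new basis set, has a barrier that comes to 23.9 kcal/mol in electronic energy above the reactant at its lowest located minimum at ωB97M-V/def2-TZVP//B3LYP-D3(BJ)/def2-SVP in the gas phase.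

Now look at the other end of the path: how does the product stand against the reactant? For the level of the geometries, the calculation finds a reaction energy of -24.5 kcal/mol in electronic energy between the reactant and the product, each at its lowest located minimum at B3LYP-D3(BJ)/def2-SVP in the gas phase. The first two single points carry a reaction energy of -26.4 kcal/mol in electronic energy between the reactant and the product, each at its lowest located minimum at B3LYP/def2-SVP//B3LYP-D3(BJ)/def2-SVP in the gas phase and a reaction energy of -17.8 kcal/mol in electronic energy between the reactant and the product, each at its lowest located minimum at B3LYP-D3(BJ)/def2-TZVP//B3LYP-D3(BJ)/def2-SVP in the gas phase. The other two carry a reaction energy of -27.5 kcal/mol in electronic energy between the reactant and the product, each at its lowest located minimum at ωB97X-D/def2-SVP//B3LYP-D3(BJ)/def2-SVP in the gas phase and a reaction energy of -19.6 kcal/mol in electronic energy between the reactant and the product, each at its lowest located minimum at ωB97M-V/def2-TZVP//B3LYP-D3(BJ)/def2-SVP in the gas phase.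

With every barrier on the table, we can go back through them for the differences, in the same order. The dispersion term comes first: at B3LYP-D3(BJ)/def2-SVP, in electronic energy, the D3(BJ) dispersion term lowers the barrier, counted from the reactant at its lowest located minimum, by 1.5 kcal/mol. For the change of basis set, set against B3LYP-D3(BJ)/def2-SVP, B3LYP-D3(BJ)/def2-TZVP//B3LYP-D3(BJ)/def2-SVP raises the barrier, counted from the reactant at its lowest located minimum, by 1.5 kcal/mol; both barriers are in electronic energy in the gas phase. For the first of the other two functionals, set against B3LYP-D3(BJ)/def2-SVP, ωB97X-D/def2-SVP//B3LYP-D3(BJ)/def2-SVP raises the barrier, counted from the reactant at its lowest located minimum, by 4.4 kcal/mol; both barriers are in electronic energy in the gas phase. And for the second of them, set against B3LYP-D3(BJ)/def2-SVP, ωB97M-V/def2-TZVP//B3LYP-D3(BJ)/def2-SVP raises the barrier, counted from the reactant at its lowest located minimum, by 7.0 kcal/mol; both barriers are in electronic energy in the gas phase.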